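I start with what the forecaster had in front of it. It could see the structures, the bonds that change, the level, the medium and the question asked. Every number of the calculation stayed hidden from it. I read the same drawing now. The step is `CCCC[S:1]C.C[C@@:2]1(C(F)(F)F)[O:5][O:9]1>>CCCC[S@:1](C)=[O:5].C[C:2](C(F)(F)F)=[O:9]`.

The step drawn here, read from left to right, is an oxidation of a sulfide to a sulfoxide by a dioxirane.

Partner A is `CCCC[S:1]C`, which bears S1, and partner B is `C[C:2]1(C(F)(F)F)[O:5][O:9]1`, which bears C2, O5 and O9. I go through the drawing atom by atom. S1 carries a butyl group and a methyl group. The ring of partner B holds three atoms: C2, O5 and O9. C2 also bears a methyl group and the trifluoromethyl group. S1-O5 forms. O5-O9 breaks, and O5-C2 breaks too. O9-C2 rises to a double bond. That settles the atoms, and I commit to that reading.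

Now the forecaster's line of thought. It pictured the sulfur lone pair attacking O5 along the axis of the oxygen-oxygen bond. It judged the sulfur to be a soft and strongly nucleophilic centre. The forecaster reasoned that the trifluoromethyl group would make the ring oxygens more electrophilic. It concluded that both effects should push the barrier down. It also reasoned that a strongly exothermic step with a strong nucleophile should pass through an early transition state. The forecaster expected O5-O9 to be stretched but still far from broken there. It thought that O5-C2 would break only once the oxygen-oxygen bond had largely cleaved. It expected O5-C2 to be hardly stretched from its ring value at that point.

Now I turn to the calculation, and I take the energy before the geometry. Unless something else is named, barriers are counted from the separated molecules and given in electronic energy, in the gas phase, at ωB97M-V/def2-TZVP//B3LYP-D3(BJ)/def2-SVP. Across the equation I get a reaction energy of -51.1 kcal/mol at ωB97M-V/def2-TZVP//B3LYP-D3(BJ)/def2-SVP in the gas phase, in electronic energy, between the separate, relaxed molecules of the two sides. The saddle point carries a single imaginary frequency of 130i cm-1. The climb to it comes out as a barrier of 3.8 kcal/mol at ωB97M-V/def2-TZVP//B3LYP-D3(BJ)/def2-SVP in the gas phase, in electronic energy, above the separated molecules. The blind forecast of 6.5 kcal/mol for the barrier in electronic energy above the separated molecules at ωB97M-V/def2-TZVP//B3LYP-D3(BJ)/def2-SVP in the gas phase proved 2.7 kcal/mol too high.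

Next come the frontier orbitals, because two pairings are open. The gap from the HOMO of partner A to the LUMO of partner B at B3LYP-D3(BJ)/def2-SVP, 4.5 eV, is smaller than the gap from the HOMO of partner B to the LUMO of partner A at B3LYP-D3(BJ)/def2-SVP, 9.4 eV.

Now the geometry, starting with the ring. I read O5-O9 at 1.51 Å at the reactant end of the path. The optimised structure then has O5-O9 at 1.73 Å at the transition state. The forecast of 1.90 Å for O5-O9 proved 0.17 Å too long.

The ring carbon is my next stop. Here I find O5-C2 at 1.37 Å at the reactant end of the path, and then O5-C2 at 1.38 Å at the transition state. The forecast of 1.47 Å for O5-C2 proved 0.09 Å too long, which counts as a hit.

On the sulfur side I find S1-O5 at 2.37 Å, and then S1-O5 at 1.52 Å at the product end of the path.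

Lengths are one measure, and I want a second. Charges are IAO charges and bond orders are Wiberg bond orders in the IAO basis, at B3LYP-D3(BJ)/def2-SVP. Electrons come next: partner A has given up 0.30 e of charge at the transition state, and partner B has taken up 0.30 e of charge at the transition state.

Then the motion along the imaginary mode. S1-O5 makes up 66% of the stretching of the three forming and breaking bonds in the imaginary mode. O5-O9 makes up 33% of the stretching of the three forming and breaking bonds in the imaginary mode. O5-C2 makes up 1% of the stretching of the three forming and breaking bonds in the imaginary mode.

One question remains: how far has each bond come? S1-O5 has covered 22% of the way to its product bond order at the transition state. O5-O9 has covered 30% of the way to its product bond order. O5-C2 has covered 1% of the way to its product bond order. For the two ring bonds, at the transition state, O5-C2 is less advanced than O5-O9. On average the three forming and breaking bonds stand at 18% of their change in bond order at the transition state. The blind forecast that the transition state would be early holds: the saddle point is early.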